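Start with the groups on the reacting atoms, and keep the drawing in front of you: `C[C:2](C)(c1ccc(F)cc1)[c:5]1[n:1][o:9][c:6](=O)[o:3]1>>C[C:2](C)(c1ccc(F)cc1)[N:1]=[C:5]=[O:3].O=[C:6]=[O:9]`. As drawn, from left to right, this step is a loss of carbon dioxide from a dioxazolone to an isocyanate (the Lossen type). What sits on C2? You find two methyl groups, a para-fluorophenyl ring and C5, which belongs to the heterocycle, and you find no hydrogen there. And the heterocycle? As drawn, the ring has five members: two carbons, two oxygens and one nitrogen. C5 is joined to N1 and O3, N1 is joined to O9, and both O9 and O3 are joined to C6, which also carries a carbonyl oxygen outside the ring. N1 has no substituent beyond its two ring neighbours. What stands on the right-hand side? You see two separate molecules. The isocyanate holds C2, N1, C5 and O3 in one chain, in that order, with the methyl groups and the para-fluorophenyl ring on C2. Carbon dioxide consists of C6, O9 and the carbonyl oxygen. Which bond is new? C2-N1 forms, between two atoms that share no bond on the left. Which bonds are gone? C2-C5 breaks, N1-O9 breaks and C6-O3 breaks. What becomes of the two remaining ring bonds to oxygen? C5-O3 rises to a double bond in the isocyanate, and O9-C6 rises to a double bond in carbon dioxide. The two levels differ in how the energy is computed, not in the structures: the geometries are those of B3LYP-D3(BJ)/def2-SVP; electronic energies in the gas phase are used throughout; each reaction energy is taken between the separate, relaxed molecules of the two sides. This step's reaction energy reads -41.7 kcal/mol at B3LYP-D3(BJ)/def2-SVP and -46.1 kcal/mol at B3LYP-D3(BJ)/def2-TZVP, a shift of -4.4 kcal/mol. Within the class, over 256 counted steps, the shift has a median of -3.9 kcal/mol, eight of ten from -4.5 kcal/mol to -3.5 kcal/mol; this step, one of those counted, lies inside that span. For a further step in this class, its reaction energy at B3LYP-D3(BJ)/def2-SVP less 3.9 kcal/mol stands for the one at B3LYP-D3(BJ)/def2-TZVP; 0.6 kcal/mol is the margin, as far as that span reaches from the median; what the margin covers is the shift's spread among the counted steps, not the error of either level. Worked on this step, -41.7 kcal/mol less 3.9 kcal/mol makes -45.6 kcal/mol; the calculation at B3LYP-D3(BJ)/def2-TZVP has -46.1 kcal/mol, 0.5 kcal/mol away, inside the margin.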